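In the substrate `CS(=O)(=O)c1[c:3]([Cl:7])nc2c(ccc(c2)OC)n1`, C3 carries Cl7, and its two ring neighbours are a ring nitrogen and the carbon that bears the methylsulfonyl group. A methoxy group sits on the other ring of the bicycle. The dimethylamine `C[NH:1]C` brings N1, which bears two methyl groups and one hydrogen. The reaction in full is `[Cl:7][c:3]1nc2c(ccc(c2)OC)nc1S(C)(=O)=O.C[NH:1]C>>c1cc2c(cc1OC)n[c:3](c(n2)S(=O)(=O)C)[NH+:1](C)C.[Cl-:7]`. As drawn, the step is an attack by a neutral amine on a chlorine-bearing heteroaryl carbon. Two bonds change: C3-N1 forms and C3-Cl7 breaks. In the product N1 keeps its hydrogen and bears a positive formal charge, and chloride stands apart as an anion.

How high is the barrier of this step? What becomes of that figure in another kind of energy, and what happens to it when the zero of the count moves?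

Throughout, barriers count from the isolated molecules, as gas-phase electronic energy, save where noted. A neural network potential named OrbMol v2 provided both energies and geometries. In the calculation this step has a 4.9 kcal/mol barrier, in electronic energy, above the separate molecules. A single starting conformer underlies the barrier.

Free energy is the next kind on hand. In the treatment of low modes after Grimme, the entropy of each vibration lies between that of a harmonic oscillator and that of a free rotor, the closer to the rotor the softer the vibration, while zero-point energy and enthalpy stay harmonic. The barrier from the separated molecules goes up by 13.8 kcal/mol once free energy (298 K and 1 atm, low modes after Grimme) replaces electronic energy. The step then carries an 18.7 kcal/mol barrier, in free energy, above the separate molecules.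

Where else can the count begin? The two partners offer a second zero. Counting from the partners' complex instead of the separate molecules adds 8.7 kcal/mol to the electronic barrier. The same saddle point carries a 13.6 kcal/mol barrier, in electronic energy, above the partners' complex. Its free-energy counterpart is a 15.3 kcal/mol barrier, in free energy, above the two partners' complex.

Where does the step lead? The step has a reaction energy of -9.9 kcal/mol, in electronic energy, from the first minimum to the last, with the products still together as an ion pair (the zero here is the complex, not the separate molecules). The potential was fitted to ωB97M-V in def2-TZVPD. The energy of the saddle point was lowered by three tenths of a kcal/mol, a correction fitted to DFT on related steps.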